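`[Pd+:2](<-[P:5](C)(C)C)([c:4]1c(c(ccn1)C#Cc1ccc(cc1)CCC(=O)O)Cc1ccccc1)<-[OH:3][B-:1]1(OCCO1)[c:6]1ccc(cc1)F`

On both sides of the step the pyridine ring stays on Pd2 through C4, O3 stays on both Pd2 and B1, and the glycol ring stays on B1. The drawing sets these atoms out: `[Pd+:2](<-[P:5](C)(C)C)([c:4]1c(c(ccn1)C#Cc1ccc(cc1)CCC(=O)O)Cc1ccccc1)<-[OH:3][B-:1]1(OCCO1)[c:6]1ccc(cc1)F>>[Pd:2]([c:6]1ccc(cc1)F)([c:4]1c(c(C#Cc2ccc(CCC(=O)O)cc2)ccn1)Cc1ccccc1)(<-[P:5](C)(C)C)<-[OH:3][B:1]1OCCO1`

As drawn, the step is a transmetalation from boron to palladium. Pd2-C6 forms and C6-B1 breaks. Pd2 carries trimethylphosphine through P5, and at the start B1 holds the fluorophenyl ring through C6 beside O3 and the glycol ring. The drawing leaves it out, but C6 bridges B1 and Pd2 from the start. The source of the energies and geometries is OrbMol v2, a neural network potential. The pyridine ring also carries a benzyl group beside C4 and an alkyne arm that leads through a benzene ring to a propanoic acid chain. Only this step of the coupling was computed, starting from the bound boronate.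

The forecast, made from the drawing alone, took palladium as a cationic square-planar centre with C6 already leaning into the open site opposite P5, and it judged that little reorganisation was needed, because no ligand had to leave and the ring through Pd2, O3, B1 and C6 was already assembled. The forecaster reasoned that the charge separation between cationic palladium and anionic boron would push the aryl transfer strongly in the gas phase, while the placing of C6 opposite a strong phosphine and the strain of the ring would add some cost. The para-fluorine was thought to take only a little from the nucleophilicity of C6, and the glycol oxygens were counted on to support the emerging boron. A modest barrier was therefore anticipated. The end was pictured as a neutral diaryl palladium holding the neutral boron ester only weakly through O3, which sat opposite the strongly donating C4, and the forecaster weighed that weakened link against the neutralised charge and the new bond to C6, still calling the step clearly downhill. The saddle point was placed early to central, with the forming bond already short and the breaking bond only partly stretched.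

Gas-phase electronic energy is meant, measured from the starting form. The computation returns a barrier of 13.0 kcal/mol. One starting conformer underlies the barrier. The forecast of 10.0 kcal/mol for the barrier ended up 3.0 kcal/mol too low. The second minimum sits 4.2 kcal/mol above the first, which leaves 8.8 kcal/mol for the reverse step. The guess for end minus start, -14.0 kcal/mol, lay 18.2 kcal/mol too low. The potential imitates ωB97M-V in def2-TZVPD.

Around Pd2, C6 faces P5 and O3 faces C4 at the saddle. At the start Pd2-C6 is 2.35 Å, at the saddle point 2.14 Å, at the end 2.06 Å. For the forming bond at the transition state the guess came to 2.20 Å, 0.06 Å too long. C6-B1 moves from 1.65 Å at the start to 2.09 Å at the saddle point. The guess for the breaking bond at the transition state, 1.83 Å, proved 0.26 Å too short. The sum of the three oxygen-boron-oxygen angles at B1 moves from 328° through 346° at the transition state to 360°. At the transition state B1-O3 reads 1.45 Å; it is 1.53 Å at the start and 1.39 Å at the end. Pd2-C4 goes from 1.97 Å through 1.97 Å at the transition state to 1.96 Å. The angle P5-Pd2-C6 goes from 168° at the saddle point to 167° at the end.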